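If we trade the fluorine on the aldehyde's side chain for a 3-chlorophenyl ring, what happens to the barrier of this cycloaddition? Let us put the 3-chlorophenyl case on the board: `CO[c:9]1o[cH:6][cH:3][cH:4]1.Clc1cccc(C[CH:5]=[O:2])c1>>CO[C@:9]12O[C@H:6]([CH:3]=[CH:4]1)[C@H:5](Cc1cccc(Cl)c1)[O:2]2`. On the left stand the furan `CO[c:9]1o[cH:6][cH:3][cH:4]1`, with its methoxy group on C9, and the aldehyde `Clc1cccc(C[CH:5]=[O:2])c1`, with C5 as its carbonyl carbon and O2 as its oxygen. Reading across the arrow, we see two bonds form: C6-C5 and C9-O2. The ring oxygen stays between C6 and C9, and the aldehyde's carbon and oxygen now bridge those two carbons. Inside the old ring, C3-C4 rises to a double bond, while C6-C3 and C4-C9 each drop to a single bond. C5-O2 drops to a single bond as well.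

The fluoro member uses the same furan, and its aldehyde is `[O:2]=[CH:5]CF`. Each aldehyde has a methylene carbon attached to C5, and that methylene carries the group we change. The change sits next to a reacting atom: C5 takes on a new bond, and the group takes on none.

Three things are open on the board. What does the barrier do? How do the two new bonds stand against each other in each member? Where does the step end?

We need energies now, and we fix their meaning once: unless the sentence names something else, read every energy as electronic energy at ωB97M-V/def2-TZVP on geometries from B3LYP-D3(BJ)/def2-SVP in the gas phase and every barrier as measured from the separated molecules. In the calculation, going from the fluoro member to the 3-chlorophenyl member raises the barrier in electronic energy above the separated molecules at ωB97M-V/def2-TZVP//B3LYP-D3(BJ)/def2-SVP in the gas phase by 2.1 kcal/mol, from 10.9 kcal/mol to 13.0 kcal/mol.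

We turn to the transition states. For the terms we use there, the bond orders are of Wiberg's kind, in the IAO basis and the charges are IAO charges, at B3LYP-D3(BJ)/def2-SVP. C6-C5 is the bond at C5, the atom beside the changed group, and we set it against C9-O2 in each member. At the transition state of the fluoro member, C9-O2 is less advanced than C6-C5. At the transition state of the 3-chlorophenyl member, C9-O2 is less advanced than C6-C5.

Now we look along the two bonds and at the four atoms they join: how long are the bonds, and what charge sits on C6, C9, C5 and O2? The two members are about the same in the C6-C5 distance, the C9-O2 distance, the charge on C6, the charge on C9, the charge on C5 and the charge on O2, all at the transition state. Where on the path do the saddle points stand? The transition state is central in both members.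

We walk on to the right-hand end of the arrow, the bridged products. Where do they lie against the separated molecules? The reaction energy in electronic energy between the separate, relaxed molecules of the two sides at ωB97M-V/def2-TZVP//B3LYP-D3(BJ)/def2-SVP in the gas phase for the 3-chlorophenyl member, -6.0 kcal/mol, is higher than that for the fluoro member, -8.4 kcal/mol.

Last, the two barriers once more: the barrier in electronic energy above the separated molecules at B3LYP-D3(BJ)/def2-SVP in the gas phase for the 3-chlorophenyl member, 9.3 kcal/mol, is higher than that for the fluoro member, 8.0 kcal/mol.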